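What can be read off the drawings before any number is asked for? The hydroxy member is `C[CH:7](O)[N:6]=[C:3]=O` and the methyl member is `C[CH:7](C)[N:6]=[C:3]=O`. In both, C7 carries H7 and a methyl group and is bonded to N6 of the isocyanate group, whose middle carbon is C3. The one group that varies sits on C7 itself, an atom that takes part in two of the changing bonds. Set beside the products, `C[C:7]1(O)[C:3](=O)[NH:6]1` and `C[C:7]1(C)[C:3](=O)[NH:6]1`, the drawings show what must change: C7-C3 forms, N6-H7 forms, and C7-H7 breaks. Each product is a ring of three atoms with a carbonyl group in it.

What would one make of the exchange from the structures alone? The forecaster reasoned that C7 would be left with positive character while H7 goes over to N6. It thought that the lone pairs of a hydroxy group would stabilise such character and would loosen the bond from C7 to H7. The methyl group was thought to offer weak help of this kind and no lone pair. The forecaster expected the hydroxy member to have the lower barrier, by a moderate gap.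

Before any energy can be weighed, its convention has to be known: unless something else is named, an energy here is an electronic energy at B3LYP-D3/TZVP in the gas phase, and a barrier is counted from the reactant as the data set optimised it on its own. The energies are the RGD1 data set's own, at B3LYP-D3/TZVP; the set assigned each saddle point to its reaction with a trained classifier and reports no path followed from any of them at a DFT level; bond orders and charges are ours, at B3LYP-D3(BJ)/def2-SVP on the data set's geometries. On which member has which barrier: the blind forecast that the hydroxy member would have the lower barrier does not hold: the barrier in electronic energy at B3LYP-D3/TZVP in the gas phase (above the reactant as the data set optimised it on its own) for the hydroxy member, 83.5 kcal/mol, is higher than that for the methyl member, 81.2 kcal/mol. As for the size of the gap, the blind forecast of 4.0 kcal/mol for the gap by which the hydroxy member would lie below the other, both barriers taken in electronic energy at B3LYP-D3/TZVP in the gas phase (above the reactant as the data set optimised it on its own), came out 6.3 kcal/mol too large. Between the two members, the barrier in electronic energy at B3LYP-D3/TZVP in the gas phase (above the reactant as the data set optimised it on its own) of the hydroxy member lies 2.3 kcal/mol above that of the methyl member.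

What does each saddle point look like? The words need fixing beforehand: by bond order is meant the Wiberg bond order in the IAO basis, by charge the IAO charge, at B3LYP-D3(BJ)/def2-SVP on the data set's geometries. The varied group sits on C7, and the bonds of C7 are the ones to ask about. For the hydroxy member, at the transition state of the hydroxy member, C7-C3 is further along than C7-H7, and at the transition state of the hydroxy member, N6-H7 is less advanced than C7-C3. For the methyl member, C7-C3 is further along than C7-H7 at the transition state of the methyl member, and at the transition state of the methyl member, N6-H7 is less advanced than C7-C3. On where the saddle points stand between the two sides, the transition state is central in both members.

Which quantities leave the two members alike? By the bond orders and charges, the two members are about the same in the mean share of their change in bond order that the three forming and breaking bonds have made, the charge on H7, the charge on N6 and the synchronicity, all at the transition state. What is left are the two carbon atoms of the new bond. At the atom that bears the varied group, the charge on C7 at the transition state of the methyl member, -0.02 e, is more negative than that at the transition state of the hydroxy member, 0.15 e. At its partner in the isocyanate group, the charge on C3 at the transition state of the hydroxy member, 0.39 e, is more negative than that at the transition state of the methyl member, 0.42 e.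

One question remains, what the products come to in energy: the reaction energy in electronic energy at B3LYP-D3/TZVP in the gas phase (between the molecules of the two sides, each as the data set optimised it on its own) for the methyl member, 35.4 kcal/mol, is higher than that for the hydroxy member, 34.0 kcal/mol.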